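Let us put the step on the board: `CC(=O)[C:4]#[N+:8][N-:3]C.[CH2:2]=[O:1]>>CC(=O)[C:4]1=[N:8][N:3](C)[CH2:2][O:1]1`. We see a ketone carbonyl group on C4 and a methyl group on N3, with N8 between them; N8 bears the formal positive charge and N3 the formal negative one. On the other side stands a carbonyl group with two hydrogens on C2. The step drawn here, read from left to right, is a 1,3-dipolar cycloaddition of a nitrile imine to a carbonyl group. Partner A is `C[N-:3][N+:8]#[C:4]C(C)=O`, which bears N3, C4 and N8, and partner B is `[CH2:2]=[O:1]`, which bears O1 and C2.

Two bonds form, C4-O1 and N3-C2, and the product holds a ring of five atoms. O1-C2 drops to a single bond, and C4-N8 goes from triple as drawn to double as drawn. What do we need to know? How far apart are the reacting atoms at the saddle point, and how far has each new bond come there? Which pairing of frontier orbitals lies closer? What does it cost to bend each partner into shape? How high is the climb, and where does the step end?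

The optimised saddle point has 2.17 Å for C4-O1 and 2.12 Å for N3-C2 at the transition state. In the product, the ring has a C4-O1 distance of 1.38 Å at the product end of the path and an N3-C2 distance of 1.46 Å. For the progress of each bond we fix our terms: by bond order is meant the Wiberg bond order in the IAO basis, by charge the IAO charge, at B3LYP-D3(BJ)/def2-SVP. With that, C4-O1 has made 20% of its change in bond order at the transition state, and N3-C2 has made 30% of its change in bond order. The transition state is early, and the path has a single stage.

Now the frontier orbitals: the gap from the HOMO of partner A to the LUMO of partner B at B3LYP-D3(BJ)/def2-SVP, 5.2 eV, is smaller than the gap from the HOMO of partner B to the LUMO of partner A at B3LYP-D3(BJ)/def2-SVP, 5.8 eV.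

We turn to energies, and here barriers are counted from the complex of the two partners; unless something else is named they are given in electronic energy, in the gas phase, at ωB97M-V/def2-TZVP//B3LYP-D3(BJ)/def2-SVP. For the cost of bending the partners, the electronic distortion energy of partner A at B3LYP-D3(BJ)/def2-SVP in the gas phase, 14.5 kcal/mol, is larger than that of partner B, 3.8 kcal/mol. Against this cost stands an electronic interaction energy of -19.5 kcal/mol between the two distorted partners at the transition state at B3LYP-D3(BJ)/def2-SVP in the gas phase.

And the climb? The calculation gives a barrier in electronic energy above the complex of the two partners at ωB97M-V/def2-TZVP//B3LYP-D3(BJ)/def2-SVP in the gas phase that comes to 8.9 kcal/mol. The path ends with a reaction energy of -52.1 kcal/mol in electronic energy between the minima at the two ends of the path at ωB97M-V/def2-TZVP//B3LYP-D3(BJ)/def2-SVP in the gas phase.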